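`C/[CH:3]=[CH:2]/[CH2:5][O:6]/[CH:7]=[CH:8]/C1CC1>>C[C@@H:3]([CH:2]=[CH2:5])[C@@H:8](C1CC1)[CH:7]=[O:6]`

`C/[CH:3]=[CH:2]/[CH2:5][O:6]/[CH:7]=[CH:8]/F>>C[C@H:3]([CH:2]=[CH2:5])[C@H:8](F)[CH:7]=[O:6]`

One class holds both reactions shown: taken from left to right as drawn, either one is a Claisen-type [3,3]-sigmatropic rearrangement of an allyl vinyl or allyl aryl ether, sulfide or amine.

The single change between the two structures is the group on C8: a cyclopropyl ring in the cyclopropyl member, a fluorine atom in the fluoro member. On the left-hand side of each reaction stands an open-chain ether, in which O6 links the methylene carbon C5 to C7. C5 is also bonded to C2, C2 is double-bonded to C3, and C3 bears a methyl group; at the other end of the oxygen, C7 is double-bonded to C8. On the right-hand side stands an open-chain aldehyde, with C7 as the aldehyde carbon and O6 as its oxygen. In both reactions the new bond is C8-C3, which forms, and O6-C5 breaks. C7-O6 and C5-C2 each rise to a double bond, so that C3 now bears a vinyl group ending in C5. C8-C7 and C2-C3 each drop to a single bond. C3 and C8 are stereocentres on the right-hand side. The changed group sits directly on an atom whose bonds change: on the left-hand side on the doubly bonded C8, on the right-hand side on the same C8, now joined to C3 and to the aldehyde carbon C7.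

Either member's reaction energy is a difference between the reactant and the product, each at its lowest located minimum: right-hand side less left-hand side; neither the kind of energy nor the medium changes: each number is an electronic reaction energy in the gas phase; structures are not part of the comparison: reactants and products are those optimised at B3LYP-D3(BJ)/def2-SVP for both levels; which member has the lower, that is the more negative, reaction energy is said only for differences above 1.0 kcal/mol.

At B3LYP-D3(BJ)/def2-SVP, -14.7 kcal/mol is computed as the reaction energy of the cyclopropyl member, -18.4 kcal/mol as that of the fluoro member, so that the fluoro member lies 3.7 kcal/mol lower.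

The reaction energies at ωB97M-V/def2-TZVP are -16.7 kcal/mol (the cyclopropyl member) and -20.7 kcal/mol (the fluoro member); the difference comes to 4.0 kcal/mol, and the lower value belongs to the fluoro member.

The difference, the fluoro member's reaction energy less the cyclopropyl member's, is itself a reaction energy: that of a formal exchange, the fluoro member's reaction run forwards and the cyclopropyl member's run backwards.

The step from B3LYP-D3(BJ)/def2-SVP to ωB97M-V/def2-TZVP changes the reaction energy of the cyclopropyl member by -2.0 kcal/mol and that of the fluoro member by -2.3 kcal/mol; the difference reads -3.7 kcal/mol at B3LYP-D3(BJ)/def2-SVP and -4.0 kcal/mol at ωB97M-V/def2-TZVP and so changes by 0.3 kcal/mol.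

The count for this class covers 1,459 pairs built from 1,490 reactions: signs aside, the median is 1.1 kcal/mol for a reaction energy's shift and 0.7 kcal/mol for a difference's change, and 1.5 kcal/mol bounds the change in eight pairs out of ten; a lower member is named at B3LYP-D3(BJ)/def2-SVP in 1,071 pairs; at ωB97M-V/def2-TZVP that member stays lower in 929, gives way in 1, and the call is too close in 141; this pair is part of that count.

For a pair of the class that was not counted, no correction is applied: the difference at B3LYP-D3(BJ)/def2-SVP is taken over at ωB97M-V/def2-TZVP, and eight times out of ten that misses by 1.5 kcal/mol or less; in 929 of the 1,071 ranked pairs the lower member stays the same; the 0.7 kcal/mol of a difference compares with 1.1 kcal/mol for a reaction energy on its own: larger, though not double; the counts compare one setting with the other and give no verdict on either level.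

The rule, applied to this pair, misses by 0.3 kcal/mol, within the 1.5 kcal/mol allowed; and the fluoro member keeps the lower reaction energy from B3LYP-D3(BJ)/def2-SVP to ωB97M-V/def2-TZVP.

How often such an estimate holds was counted on some computed cases of the class; for further cases it may hold less often.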